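I begin with the groups on either end of the moving bond, and I want them in front of me. `C[C@@H](N)C(N[C@H:6](CCc1ccccc1)[C:3](=[O:4])[NH:7][c:2]1cc2ccccc2n[cH:5]1)=[O:1]` On C3 I see the carbonyl oxygen O4 and the carbon C6. On N7 I see the hydrogen H7 and the ring carbon C2. C2 belongs to a quinoline, two fused six-membered rings, and C5 stands between C2 and the ring nitrogen. C6 bears a phenylethyl arm, with a phenyl ring at its far end. C6 also bears an amide nitrogen, and that nitrogen leads to a second carbonyl with oxygen O1. Past that carbonyl I find a carbon with a methyl group and an amino group.

No bond forms or breaks: this is a turn around the carbon-nitrogen bond in an N-aryl amide. C3-N7 is the bond I follow.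

A neural network potential named OrbMol v2 provided structures and energies.

The drawing leaves me with questions. Which group passes O4, and by what path? Does C3-N7 stretch on the way? Do C3-O4 and C3-C6 respond? Does N7 stay flat? Does H7 stay near O1? Do neighbouring bonds turn too, and does the quinoline keep its place against the amide? What does the turn cost, and where does the end lie against the start? Is there another path?

First I settle who goes where. C2 and H7 trade places: C2 is on the side of O4 at the start, H7 at the end. The torsion angle O4-C3-N7-H7 goes from about -175° through 76° at the saddle to about 5°. The torsion O4-C3-N7-C2 goes from about -10° at the start to -53° at the saddle and to about -175° at the end. At the transition state both groups on N7 lean toward O4, one on each face of the carbonyl plane.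

Now I check the bonds around the carbonyl. At the transition state C3-N7 measures 1.45 Å; it is 1.36 Å at the start and 1.36 Å at the end. C3-O4 runs from 1.21 Å through 1.20 Å in the transition state to 1.22 Å. C3-C6 moves from 1.54 Å at the start to 1.52 Å at the saddle point and to 1.53 Å at the end.

Next I turn to the nitrogen and the chain. The angle sum at N7 reads about 340° in the transition state, against 359° at the start and 360° at the end. The distance H7···O1 passes from 2.0 Å through 4.9 Å at the saddle point to 5.0 Å. The group joined through C6-C3 turns as well, and N7-C2 turns as well on the way. At the saddle point the departure from flat about N7-C2 comes to about 35°; it is about 30° at the start and about 50° at the end.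

OrbMol v2 approximates ωB97M-V in def2-TZVPD.

Now I take the energies.

The scale is gas-phase electronic energy, from the starting form.

I find an 18.3 kcal/mol barrier.

A single starting conformer stands behind the barrier.

The end lies 3.3 kcal/mol above the start, and I also read a return barrier of 15.0 kcal/mol.

Only one of the two paths over the top was computed.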